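I start with what is drawn. Here is the methyl member: `C[C:7]([CH:9]=[CH2:3])=[CH2:2].C/[N:8]=[CH:4]/C1CC1>>C[C:7]1=[CH:9][CH2:3][N:8](C)[C@@H:4](C2CC2)[CH2:2]1`. The diene is `[CH2:3]=[CH:9][C:7](=[CH2:2])C` and the imine is `C/[N:8]=[CH:4]/C1CC1`. On the imine, C4 carries a cyclopropyl group and N8 carries a methyl group. Those two groups stay the same in every member. On the diene, C2 and C3 are the two terminal methylene carbons. C2 is bonded to C7, C3 is bonded to C9, and C7 and C9 are bonded to each other. C7 carries the group that varies.

I commit to the bonds now. C2-C4 forms. C3-N8 forms. The product is `C[C:7]1=[CH:9][CH2:3][N:8](C)[C@@H:4](C2CC2)[CH2:2]1`, and its ring has six atoms: C2, C3, C4, C7, C9 and N8. C7-C9 rises to a double bond. C2-C7 drops to a single bond. C9-C3 drops to a single bond. C4-N8 drops to a single bond.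

Now what differs. The other three dienes are `[CH2:3]=[CH:9][C:7](=[CH2:2])F`, `[CH2:3]=[CH:9][C:7](=[CH2:2])Br` and `[CH2:3]=[CH:9][C:7](=[CH2:2])OC`, with fluoro, bromo and methoxy in place of methyl. C7 is bonded directly to the reacting carbon C2, and C9 stands between C7 and the reacting carbon C3. I sort the members by the atom bonded to C7. Fluoro and bromo put a halogen there. Methoxy puts an oxygen there, and methyl puts a carbon there.

What should that group do? The forecaster reasoned that the imine would be a weak electrophile with nothing on it pulling electrons. It reasoned that the barrier would depend on how well the diene could push through C2 into C4. The forecaster expected that the methoxy group would donate the strongest through its lone pairs and give the lowest barrier. The forecaster expected that methyl would donate more weakly and come next. Bromine should withdraw less strongly than fluorine, and its barrier should sit between methyl and fluoro. The forecaster judged that fluorine would withdraw the hardest and that its barrier would be the highest.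

Now I need energies, and I fix their terms. Unless something else is named, barriers are counted from the separated molecules and given in electronic energy, in the gas phase, at ωB97M-V/def2-TZVP//B3LYP-D3(BJ)/def2-SVP. I go to the barriers themselves. The blind forecast that the barriers would rise in the order the methoxy member, the methyl member, the bromo member and the fluoro member does not hold: in rising order of the barrier in electronic energy above the separated molecules at ωB97M-V/def2-TZVP//B3LYP-D3(BJ)/def2-SVP in the gas phase: the bromo member, 22.4 kcal/mol; the fluoro member, 23.5 kcal/mol; the methoxy member, 25.8 kcal/mol, and the methyl member, 25.9 kcal/mol, about the same. I note a range of 3.5 kcal/mol between the lowest and the highest value of the barrier in electronic energy above the separated molecules at ωB97M-V/def2-TZVP//B3LYP-D3(BJ)/def2-SVP in the gas phase in the series.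

What else changes from member to member? I take one quantity at a time. The reaction energy comes next. In rising order of the reaction energy in electronic energy between the separate, relaxed molecules of the two sides at ωB97M-V/def2-TZVP//B3LYP-D3(BJ)/def2-SVP in the gas phase: the bromo member, -34.5 kcal/mol; the methyl member, -33.1 kcal/mol, and the fluoro member, -33.0 kcal/mol, and the methoxy member, -33.0 kcal/mol, about the same.

Then the structures at the transition state. Before I read them I fix my terms: by bond order is meant the Wiberg bond order in the IAO basis, by charge the IAO charge, at B3LYP-D3(BJ)/def2-SVP. The transition state is early in all four members. I take the nitrogen end in pairs, as I sorted them. One pair shows a C3-N8 distance of 1.82 Å at the transition state of the methyl member and a C3-N8 distance of 1.81 Å at the transition state of the methoxy member. The other pair shows a C3-N8 distance of 1.83 Å at the transition state of the bromo member and a C3-N8 distance of 1.80 Å at the transition state of the fluoro member. I set the two new bonds side by side in the bromo member: at the transition state of the bromo member, C2-C4 is less advanced than C3-N8. I check the methoxy member in the same way: at the transition state of the methoxy member, C3-N8 is further along than C2-C4.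

Now the charge on C2, the atom next to C7. In rising order of the charge on C2 at the transition state: the methoxy member, -0.44 e, and the fluoro member, -0.42 e, about the same; the bromo member, -0.37 e, and the methyl member, -0.37 e, about the same. Does that charge go along with the barrier?

Among the four members, in two of the three pairs that differ in both, the lower barrier in electronic energy above the separated molecules at ωB97M-V/def2-TZVP//B3LYP-D3(BJ)/def2-SVP in the gas phase goes with the less negative charge on C2 at the transition state, in the other one with the more negative: the two do not go one way together; in two further pairs the barrier differs though that charge does not.

One quantity remains: the C2-C4 distance at the transition state. In rising order of the length of C2-C4 at the transition state: the methyl member, 2.59 Å, and the methoxy member, 2.61 Å, about the same; the bromo member, 2.70 Å, and the fluoro member, 2.72 Å, about the same. Does that distance go along with the barrier?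

Among the four members, in every pair that differs in both, the lower barrier in electronic energy above the separated molecules at ωB97M-V/def2-TZVP//B3LYP-D3(BJ)/def2-SVP in the gas phase goes with the longer C2-C4 distance at the transition state; in one further pair the barrier differs though that distance does not.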